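`CC(=O)/[CH:3]=[N+:6](/C)[O-:8].C[C:4](C)=[CH:9]C(F)(F)F`

Five atoms make up the ring in which the bonds change: C3, N6 and O8 in a row on one molecule, and C4 and C9 at the two ends of a carbon-carbon double bond on the other. The reaction as drawn is `CC(=O)/[CH:3]=[N+:6](/C)[O-:8].C[C:4](C)=[CH:9]C(F)(F)F>>CC(=O)[C@H:3]1[N:6](C)[O:8][C:4](C)(C)[C@@H:9]1C(F)(F)F`.

The step drawn here, read from left to right, is a 1,3-dipolar cycloaddition of a nitrone to an alkene.

C3 carries an acetyl group and a hydrogen and is double-bonded to N6. N6 carries a methyl group and O8 and bears the formal positive charge, while O8 bears the formal negative charge. On the other molecule, C4 carries two methyl groups, and C9 carries a hydrogen and the trifluoromethyl group. The drawing joins C3 to C9 and O8 to C4, so two bonds form, C3-C9 and O8-C4. C3-N6 drops to a single bond. C9-C4 drops to a single bond as well. N6-O8 is drawn single on both sides. The new ring runs C3, N6, O8, C4, C9 and back to C3. The transition state in the calculation is endo, with the trifluoromethyl group as the reference group, and s-trans at the carbonyl group on C3.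

Two conventions come in here. What follows is electronic energy at B3LYP-D3(BJ)/def2-SVP in the gas phase, with each barrier counted from the complex of the two partners, wherever nothing else is named. Charges are IAO charges and bond orders are Wiberg bond orders in the IAO basis.

The atoms to look at are C3 and C9, and O8 and C4. Once 2% of the stretch of the path in which the bonds change lies behind, the electronic energy at B3LYP-D3(BJ)/def2-SVP in the gas phase has come to 6.5 kcal/mol above the complex of the two partners; C3-C9 measures 2.71 Å (bond order 0.05), O8-C4 measures 2.54 Å (0.06).

Where on the path does the transition state lie? The transition state is reached at 51% of the stretch of the path in which the bonds change.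

How far have the bond changes come at that point? Judged by how far the bond changes have come, the transition state is early.

How high is the transition state? The calculation finds a 16.4 kcal/mol barrier in electronic energy above the complex of the two partners at B3LYP-D3(BJ)/def2-SVP in the gas phase. Beside it stands an 18.9 kcal/mol barrier in electronic energy above the complex of the two partners at ωB97M-V/def2-TZVP//B3LYP-D3(BJ)/def2-SVP in the gas phase.

Do the two new bonds change together or one after the other? Along the path O8-C4 and C3-C9 change together. Along the path the bonds change in one stage.

Which of the two new bonds has come further at the transition state? O8-C4 and C3-C9 are about equally far along at the transition state.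

At what point of the path is each of the two new bonds half changed? C3-C9 is half changed at 58% of the stretch of the path in which the bonds change, and O8-C4 is half changed at 58% of that stretch.

Turn again to C3 and C9, and to O8 and C4. Once 100% of the stretch of the path in which the bonds change lies behind, the electronic energy at B3LYP-D3(BJ)/def2-SVP in the gas phase has come to 10.2 kcal/mol below the complex of the two partners; C3-C9 measures 1.62 Å (bond order 0.91), O8-C4 measures 1.54 Å (0.86).

The point at 100% of that stretch is not the path's end: its energy stands 9.2 kcal/mol above the minimum at the product end of the path. The step has a -19.4 kcal/mol reaction energy in electronic energy between the minima at the two ends of the path at B3LYP-D3(BJ)/def2-SVP in the gas phase.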